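`CC(C)(C1OCCO1)[C:4]#[CH:5].C[S:9][OH:1]>>CC(C)(C1OCCO1)/[CH:4]=[CH:5]/[S@:9](C)=[O:1]`

`CC(C)(c1cccc(Cl)c1)[C:4]#[CH:5].C[S:9][OH:1]>>CC(C)(c1cccc(Cl)c1)/[CH:4]=[CH:5]/[S@:9](C)=[O:1]`

Each of the two reactions drawn here, read from left to right, is a syn addition of a sulfenic acid to an alkyne over five centres, giving the vinyl sulfoxide.

The single change between the two structures lies in one substituent of the alkyne. The 1,3-dioxolan-2-yl member carries a saturated five-membered ring of two oxygen atoms and three carbon atoms, attached through the carbon that stands between the two oxygens. The 3-chlorophenyl member carries a benzene ring with chlorine meta to the point of attachment. In both members this substituent is bonded to a quaternary carbon that also bears two methyl groups, and that carbon is bonded to C4 of the alkyne. C5 is the terminal alkyne carbon and bears a hydrogen. The changed group therefore sits on no reacting atom and next to none: one carbon stands between it and C4. The partner in both members is the sulfenic acid, with a methyl group and O1 on S9, and H1 on O1. The bond changes are the same in both reactions: C4-H1 forms, C5-S9 forms and O1-H1 breaks. C4-C5, drawn as a triple bond in the alkyne, is drawn as a double bond in the product, and S9-O1 goes from a single to a double bond. No bond of the changed group forms or breaks. In each vinyl sulfoxide, S9 stands on C5 and bears the methyl group and O1, while C4 bears the former H1 and the quaternary carbon. The alkene is drawn E.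

All barriers here come from one level, B3LYP-D3(BJ)/def2-SVP, in the gas phase; which barrier is the lower is said only for gaps over 1.0 kcal/mol; both kinds of energy are computed on one set of geometries, optimised at B3LYP-D3(BJ)/def2-SVP, with the harmonic frequencies from there; for either member a barrier is the height above the separated molecules; the free energies are for 298.15 K, each molecule taken as an ideal gas at 1 atm; two freely moving molecules have become one body at the saddle point, which trades translation and rotation for vibration, and the free energy counts this trade where the electronic energy does not.

In electronic energy the calculation gives 6.3 kcal/mol for the 1,3-dioxolan-2-yl member and 8.5 kcal/mol for the 3-chlorophenyl member; the 1,3-dioxolan-2-yl member's is the lower by 2.2 kcal/mol.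

For the 1,3-dioxolan-2-yl member the barrier in free energy is 17.5 kcal/mol, for the 3-chlorophenyl member it is 19.4 kcal/mol, a gap of 1.9 kcal/mol with the 1,3-dioxolan-2-yl member as the lower.

The change from electronic energy to free energy moves the 1,3-dioxolan-2-yl member's barrier by +11.2 kcal/mol and the 3-chlorophenyl member's by +10.9 kcal/mol; taken as the 3-chlorophenyl member's barrier less the 1,3-dioxolan-2-yl member's, the gap is +2.2 kcal/mol in electronic energy and +1.9 kcal/mol in free energy, a move of 0.3 kcal/mol.

With 274 pairs of 197 reactions of this class counted, 10.3 kcal/mol is the median size of a barrier's move and 0.3 kcal/mol that of a gap's; eight of ten gaps move by 0.7 kcal/mol or less; the order that is called in electronic energy, in 119 pairs, stands in free energy in 101, is turned round in none and is too close to call in 18; the count takes in this pair too.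

If a further pair of this class is in question, the gap in electronic energy carries over to free energy as it is, within 0.7 kcal/mol in eight cases of ten; against a gap's 0.3 kcal/mol, a barrier's own median move is 10.3 kcal/mol: twice as much or more; none of these numbers says how accurate the harmonic treatment is.

Worked on this pair: a move of 0.3 kcal/mol, within the allowance of 0.7 kcal/mol; the order of the two holds, with the 1,3-dioxolan-2-yl member the lower in electronic energy as in free energy.

How often such an estimate holds was counted on some computed cases of the class; for further cases it may hold less often.

Outside that comparison, on the same geometries, the more reliable ωB97M-V/def2-TZVP gives electronic barriers of 13.3 kcal/mol for the 1,3-dioxolan-2-yl member and 14.7 kcal/mol for the 3-chlorophenyl member.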